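Bonds to make and break, to be read by their labels off this drawing: `Fc1c(F)c(F)c(C[C:6]#[CH:4])c(F)c1F.Cl[B:3](Cl)[Cl:7]>>Fc1c(F)c(F)c(C/[C:6](=[CH:4]/[Cl:7])[B:3](Cl)Cl)c(F)c1F`.

The step drawn here, read from left to right, is a haloboration of an alkyne, boron and the halogen adding to one side over four centres.

To make: C6-B3 and C4-Cl7. To break: B3-Cl7. Cl7 changes partner, starting on boron and ending on carbon. C6-C4 is a triple bond on the left of the arrow and a double bond on the right.

Now the molecules. The first one on the left is a terminal alkyne. C4 is its end carbon and carries one hydrogen; C6 is the inner alkyne carbon and carries a methylene group. That methylene links the alkyne to a pentafluorophenyl group, a benzene ring with fluorine at all five remaining positions. The second one on the left is boron trichloride, with B3 at the centre and Cl7 as one of its three chlorines. Neither molecule has a formal charge anywhere.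

On the right stands an alkenyl dichloroborane. The boron end of the broken bond is on the inner carbon: B3 sits on C6, next to the methylene group, and keeps two chlorines. The chlorine end is on the terminal carbon: Cl7 sits on C4, beside its hydrogen. The drawing also fixes the alkene geometry. B3 and Cl7 stand on the same side of C6-C4, and the methylene group and the hydrogen on C4 stand on the other side.

Energies, geometries and harmonic frequencies alike come from B3LYP-D3(BJ)/def2-SVP, gas phase; the class is one in which two molecules become one; both reaction energies are differences between the separate, relaxed molecules of the two sides, product side less reactant side.

A correction of +2.5 kcal/mol leads from this step's reaction energy of -21.8 kcal/mol in electronic energy to -19.3 kcal/mol with zero-point energy.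

The correction is a change in zero-point energy, the energy that every vibration keeps even at absolute zero: two molecules end as one, so free motion has turned into further vibrations, and the product side holds more zero-point energy.

Class aside, over 30,156 computed steps in which two molecules become one, none larger than 28 non-hydrogen atoms, the correction has a median of +4.5 kcal/mol, and four in five lie between +3.4 kcal/mol and +5.6 kcal/mol; a step of an unknown class can go by the rule by the count of molecules: add 4.5 kcal/mol to its electronic reaction energy, with a margin of 1.1 kcal/mol. That count is mostly of cycloadditions, though, and a whole class of any kind can lie outside its margin.

+2.7 kcal/mol is the median correction of 87 counted steps of this one class; four in five of them lie from +2.4 kcal/mol to +3.0 kcal/mol; this step's own correction lies inside that range.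

Knowing the class sharpens the estimate: add 2.7 kcal/mol to the electronic reaction energy of a further step to reach the one with zero-point energy, margin 0.3 kcal/mol, and at least four in five of the counted corrections lie that near the median; the two margins come from how far the corrections scatter; the error of the level itself is in neither.

On this step, by the count of molecules alone, -21.8 kcal/mol plus 4.5 kcal/mol gives -17.3 kcal/mol, which lies 2.0 kcal/mol from the computed -19.3 kcal/mol: outside the count's margin of 1.1 kcal/mol.

By the class's median, -21.8 kcal/mol plus 2.7 kcal/mol, the estimate for this step is -19.1 kcal/mol: a gap of 0.2 kcal/mol to the computed -19.3 kcal/mol, inside the class's margin of 0.3 kcal/mol; of the two the class's rule lands nearer.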